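`C[S@@:3](=[O:1])[S:4][CH:6](c1cccnc1)c1cccnc1`

The ring of atoms to watch has five members: O1, S3, S4 and C6 as a chain, closed by H6 between C6 and O1. Here is the step with the atoms of that chain labelled: `C[S@@:3](=[O:1])[S:4][CH:6](c1cccnc1)c1cccnc1>>C[S:3][OH:1].c1cncc([C:6](c2cccnc2)=[S:4])c1`. The step drawn here, read from left to right, is a syn elimination of a thiosulfinate over five centres, giving a thiocarbonyl compound and a sulfenic acid.

On the left stands one neutral molecule, the thiosulfinate. Its two sulfur atoms are bonded to each other. S3 bears a methyl group, is drawn as a stereocentre, and has O1 double-bonded to it as a terminal oxygen, while S4 links S3 to C6. C6 carries H6 and two pyridine rings, each attached through the ring carbon meta to nitrogen. Both rings on C6 are the same, and C6 is no stereocentre as drawn.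

On the right stand two neutral molecules. One is the sulfenic acid `C[S:3][OH:1]`, with the methyl group and O1 on S3, and the former H6 on O1. The other is the thiocarbonyl compound `[S:4]=[C:6](c1cccnc1)c1cccnc1`, in which S4 is a terminal sulfur on C6. O1, S3 and H6 end in the acid, C6 and S4 in the thiocarbonyl compound.

One bond is new, H6-O1. Two are gone, H6-C6 and S4-S3. C6-S4 rises to a double bond, and S3-O1 drops to a single bond. The stereo mark at S3 has no counterpart on the right.

The two reaction energies told here are taken between the separate, relaxed molecules of the two sides, as the product side's energy less the reactant side's; the level is B3LYP-D3(BJ)/def2-SVP in the gas phase, for geometries and harmonic frequencies too; throughout this class one molecule becomes two; 298.15 K, every species an ideal gas at 1 atm; the entropy term means minus the temperature times the entropy of the product side less that of the reactant side, so lost entropy shows as a plus. A correction of -13.0 kcal/mol leads from this step's reaction energy of 8.6 kcal/mol in electronic energy to -4.4 kcal/mol in free energy. One molecule ends as two, so vibration has turned into free motion: the entropy term alone comes to -11.4 kcal/mol; zero-point energy and thermal enthalpy make up the other -1.6 kcal/mol of the correction. Taking every class together, over 8,900 computed steps in which one molecule becomes two, none larger than 27 non-hydrogen atoms, the corrections have -15.2 kcal/mol as their median, and four in five of them lie from -17.1 kcal/mol to -13.4 kcal/mol; for a step whose class is not counted, that gives the rule by the count of molecules: electronic reaction energy less 15.2 kcal/mol, margin 1.9 kcal/mol. The margin is too narrow for some kinds of splitting, though, which take off about 18 kcal/mol. Taken by itself, this class has 96 counted steps with a median correction of -14.2 kcal/mol, and -15.5 kcal/mol to -13.5 kcal/mol holds four in five; the step told here stands over that range. To estimate the reaction energy in free energy of a further step of this class, take 14.2 kcal/mol off its electronic reaction energy and allow a margin of 1.3 kcal/mol, and at least four in five of the counted corrections lie that near the median; such a margin covers the correction alone and says nothing of how accurate either reaction energy is. For this step the count of molecules alone leads to -6.6 kcal/mol, the calculation to -4.4 kcal/mol: a gap of 2.2 kcal/mol, outside the count's margin of 1.9 kcal/mol. With the class known, 8.6 kcal/mol less 14.2 kcal/mol comes to -5.6 kcal/mol, which leaves 1.2 kcal/mol to the computed -4.4 kcal/mol, inside the class's margin of 1.3 kcal/mol; of the two the class's rule lands nearer; since the class's margin is the longer side of the class's range, a step beyond the end nearer the median can still lie inside that margin. The def2-SVP basis is too small for the bonds of oxidised sulfur. This step's electronic reaction energy is better taken from ωB97M-V/def2-TZVP, which on the same geometries gives +15.1 kcal/mol. In free energy that makes +2.1 kcal/mol, so the sign there depends on the level.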